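Two bonds have to be broken in `COC(=O)c1ccc([C@@H:3]2[CH:4]=[CH:9][CH2:6][O:1][S@@:5]2=O)cc1>>COC(=O)c1ccc(/[CH:3]=[CH:4]\[CH:9]=[CH2:6])cc1.O=[S:5]=[O:1]`, C3-S5 and C6-O1, and none has to be made between atoms that start apart. The step drawn here, read from left to right, is a retro-hetero-Diels-Alder loss of sulfur dioxide from a sultine to a diene. The reactant holds a six-membered ring of four carbons, one oxygen and one sulfur, in the sequence C3, C4, C9, C6, O1, S5. C3 bears one hydrogen and a benzene ring, and that benzene ring carries a methyl ester group para to C3. C4 and C9 each bear one hydrogen and share the one carbon-carbon double bond of the ring. C6 is a methylene carbon bonded to O1. S5 is bonded to C3 and O1 and bears a further oxygen, doubly bonded and outside the ring. C3 and S5 are both drawn as stereocentres. In the open-chain diene, C3-C4 rises to a double bond, C9-C6 rises to a double bond, and C4-C9 drops to a single bond. C3 now bears its hydrogen and the benzene ring as a carbon of a double bond, with the benzene ring and C9 drawn on the same side of C3-C4, and C6 is a terminal methylene end. In the second product, O1-S5 rises to a double bond, and S5 bears two doubly bonded oxygens and no bond to carbon. Measured from the reactant at its lowest located minimum, the two barriers share one level, B3LYP-D3(BJ)/def2-SVP, which also gave geometries and harmonic frequencies; the gas counts as ideal, 1 atm, 298.15 K; in this class one molecule passes through the saddle point. To the electronic barrier are added the changes in zero-point energy and thermal enthalpy and the entropy term, which is minus the temperature times the change in entropy. This step's barrier: 22.4 kcal/mol in electronic energy, 20.9 kcal/mol in free energy; the correction is -1.5 kcal/mol. 324 of this class's steps give a median correction of -1.9 kcal/mol; their middle four fifths span -2.3 kcal/mol to -1.2 kcal/mol; the step told here lies inside that range. A margin of 0.7 kcal/mol around the electronic barrier less 1.9 kcal/mol took in at least four in five of these steps: keep it for a further step. 22.4 kcal/mol less 1.9 kcal/mol leaves 20.5 kcal/mol; computed: 20.9 kcal/mol; the gap, 0.4 kcal/mol, lies inside the margin. The path computed for this step runs through the exo saddle point. On the same geometries the more reliable ωB97M-V/def2-TZVP gives this step an electronic barrier of 31.7 kcal/mol.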